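Student: When ammonia meets this carbonyl oxide, which bonds change, and how does the path run from one side to the other?

Tutor: A good place to begin is with what the drawing itself tells us, so let us take it slowly. The larger molecule is `c1cncc([C:6](c2cccnc2)=[O+:8][O-:9])c1`. Its atom C6 carries two pyridine rings and the oxygen O8, and O8 is joined to a second oxygen, O9. Each ring is six-membered with one nitrogen, and that nitrogen is separated by one ring carbon from the carbon bonded to C6. O8 has a formal positive charge and O9 a formal negative charge. The other molecule, `[NH3:4]`, brings the nitrogen N4 with its hydrogens, H4 among them.

Now put the two sides next to each other: `c1cncc([C:6](c2cccnc2)=[O+:8][O-:9])c1.[NH3:4]>>c1cncc([C:6](c2cccnc2)([O:8][OH:9])[NH2:4])c1`.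

The step drawn here, read from left to right, is an addition of an N-H bond across a carbonyl oxide.

Read the right side atom by atom. C6 carries N4 as an amino group, O8 and both rings. O8 is still joined to O9, and the former H4 stands on O9, which gives a hydroperoxy group. Neither oxygen has a formal charge there. Two new bonds form, C6-N4 and O9-H4, and one bond breaks, N4-H4. C6-O8 drops to a single bond.

The drawing gives us no energies, so to go on we must walk along the computed path, and for that we need two conventions. What follows is electronic energy at B3LYP-D3(BJ)/def2-SVP in the gas phase, with each barrier counted from the complex of the two partners, wherever nothing else is named. Also, by bond order is meant the Wiberg bond order in the IAO basis.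

Look at C6-N4, O9-H4 and N4-H4 on the way up: once 25% of the stretch of the path in which the bonds change lies behind, the electronic energy at B3LYP-D3(BJ)/def2-SVP in the gas phase has come to 5.9 kcal/mol above the complex of the two partners; C6-N4 measures 2.17 Å (bond order 0.25), O9-H4 measures 1.85 Å (0.10), N4-H4 measures 1.04 Å (0.82).

Where does the transition state lie? 42% of the stretch of the path in which the bonds change lies before the transition state.

How high does it stand? The calculation puts there a 7.0 kcal/mol barrier above the complex of the two partners, in electronic energy at B3LYP-D3(BJ)/def2-SVP in the gas phase. The same geometry at a second level carries a 6.4 kcal/mol barrier above the complex of the two partners, in electronic energy at ωB97M-V/def2-TZVP//B3LYP-D3(BJ)/def2-SVP in the gas phase.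

How far have the three bonds come at that saddle point? Early or late is judged here by the bond orders: on average the three forming and breaking bonds have come 24% of their way at the transition state (early under 40%, late over 60%), which makes it early; the place on the way, in per cent of the stretch, is a second measure.

Which of the new bonds, C6-N4 or O9-H4, has come further there? C6-N4 is further along than O9-H4 at the transition state.

The path runs in one stage.

Do O9-H4 and N4-H4, the two bonds to H4, change together or one after the other? Along the path O9-H4 and N4-H4 change together: O9-H4 reaches half of its change at 66% of the stretch of the path in which the bonds change, and N4-H4 reaches half of its change at 66% of that stretch.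

Look now at C6-N4, O9-H4 and N4-H4 once more, on the far side of the barrier: once 97% of the stretch of the path in which the bonds change lies behind, the electronic energy at B3LYP-D3(BJ)/def2-SVP in the gas phase has come to 23.9 kcal/mol below the complex of the two partners; C6-N4 measures 1.50 Å (bond order 0.98), O9-H4 measures 0.99 Å (0.74), N4-H4 measures 1.75 Å (0.13).

Mind you, the point at 97% of that stretch is not the path's end: its energy stands 3.5 kcal/mol above the minimum at the product end of the path. The step as a whole comes out with a reaction energy of -27.4 kcal/mol between the minima at the two ends of the path, in electronic energy at B3LYP-D3(BJ)/def2-SVP in the gas phase.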